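The bonds that have to be made and broken stand in this drawing, and I read them off it: `O=C[C:9]([CH:1]=[CH2:4])=[CH2:8].C1CC[C:5](=[S:2])C1>>O=C[C:9]1=[CH:1][CH2:4][C:5]2(CCCC2)[S:2][CH2:8]1`. C4-C5 is a new bond. C8-S2 is a new bond. That makes two bonds formed. No link between two atoms vanishes in the drawing. What changes is the drawn order of bonds already present. C5-S2 drops to a single bond. C9-C8 drops to a single bond. C4-C1 drops to a single bond. C1-C9 rises to a double bond. The step drawn here, read from left to right, is a hetero-Diels-Alder reaction of a diene with a thiocarbonyl compound.

Now I walk round the new ring. From C9 I go to C1, then C4, C5, S2, C8 and back to C9. That is a six-membered ring in the product. S2 ends up between C5 and C8. C5 stays in the five-membered carbon ring it came with, so the two rings share that one atom. The aldehyde group stays on C9.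

The structures are settled. The energies are open. How high is the barrier of this step? What is its reaction energy? And how far do those numbers differ from level to level?

I fix my ground. The saddle point and the minima on both sides were optimised at B3LYP-D3(BJ)/def2-SVP, the geometry's own level. Every other level I take is a single point on those structures. Energies are given in electronic energy at B3LYP-D3(BJ)/def2-SVP in the gas phase and a barrier is counted from the separated molecules, unless something else is named.

I begin at the geometry's own level. The step has a barrier of 6.0 kcal/mol at B3LYP-D3(BJ)/def2-SVP in the gas phase, in electronic energy, above the separated molecules. Between its two sides the calculation finds a -40.6 kcal/mol reaction energy at B3LYP-D3(BJ)/def2-SVP in the gas phase, in electronic energy, between the separate, relaxed molecules of the two sides.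

Now I change the basis set and take B3LYP-D3(BJ)/6-31G(d). The step now carries a barrier of 6.3 kcal/mol at B3LYP-D3(BJ)/6-31G(d)//B3LYP-D3(BJ)/def2-SVP in the gas phase, in electronic energy, above the separated molecules. The reaction comes with a -39.4 kcal/mol reaction energy at B3LYP-D3(BJ)/6-31G(d)//B3LYP-D3(BJ)/def2-SVP in the gas phase, in electronic energy, between the separate, relaxed molecules of the two sides. What is the shift in the barrier? With B3LYP-D3(BJ)/def2-SVP as the reference, B3LYP-D3(BJ)/6-31G(d)//B3LYP-D3(BJ)/def2-SVP moves the barrier, counted from the separated molecules, by no more than 0.3 kcal/mol, in electronic energy in the gas phase: the two values count as about the same.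

Next I turn to a different name altogether, ωB97X-D/6-311+G(d,p), and I treat it in the same way. The step now carries a barrier of 12.7 kcal/mol at ωB97X-D/6-311+G(d,p)//B3LYP-D3(BJ)/def2-SVP in the gas phase, in electronic energy, above the separated molecules. The reaction comes with a -42.1 kcal/mol reaction energy at ωB97X-D/6-311+G(d,p)//B3LYP-D3(BJ)/def2-SVP in the gas phase, in electronic energy, between the separate, relaxed molecules of the two sides. One question remains: what is the shift this time? With B3LYP-D3(BJ)/def2-SVP as the reference, ωB97X-D/6-311+G(d,p)//B3LYP-D3(BJ)/def2-SVP gives a barrier, counted from the separated molecules, that is 6.7 kcal/mol higher, in electronic energy in the gas phase.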